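A: Look first at what sits on the reacting atoms in `CC/[N:3]=[C:7](\C)[O:9][C:1](=O)c1c(F)c(F)c(F)c(F)c1F>>CC[N:3]([C:7](C)=[O:9])[C:1](=O)c1c(F)c(F)c(F)c(F)c1F`. N3 carries an ethyl group and a double bond to C7. C7 carries a methyl group and O9, and O9 is tied to C1, the carbonyl carbon of a pentafluorobenzoyl group.

B: Which bonds have to change?

A: N3-C1 forms and O9-C1 breaks, while C7-O9 rises to a double bond and C7-N3 drops to a single bond. The step drawn here, read from left to right, is a Mumm rearrangement.

B: What did the forecaster make of this from the structures alone?

A: The forecaster pictured the lone pair of N3 attacking C1. It expected a poor angle of attack at C1 and no outside nucleophile or proton relay to help. The forecaster reasoned that the pentafluorophenyl ring should make C1 a better electrophile and, mistakenly, the departing oxygen a better leaving group; in fact the ring stays on C1 and is no part of the group that leaves. On the forecaster's reasoning, those effects should bring the barrier toward the low end of its range.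

B: And the far end of the step?

A: The forecaster argued that delocalization of the nitrogen into two carbonyls should favour the right-hand side. It also expected the aroyl group to be happier on nitrogen than as an activated ester. The product should lie downhill.

B: Now the calculation. How high is the saddle point?

A: Here the level is ωB97M-V/def2-TZVP//B3LYP-D3(BJ)/def2-SVP in the gas phase, energies are told in electronic energy and a barrier is measured from the reactant at its lowest located minimum, save where something else is named. The step has a barrier that comes to 18.1 kcal/mol above the reactant at its lowest located minimum, in electronic energy at ωB97M-V/def2-TZVP//B3LYP-D3(BJ)/def2-SVP in the gas phase. The blind forecast of 28.0 kcal/mol for the barrier in electronic energy above the reactant at its lowest located minimum at ωB97M-V/def2-TZVP//B3LYP-D3(BJ)/def2-SVP in the gas phase came out 9.9 kcal/mol too high.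

B: Start from that bare electronic energy. What comes with zero-point energy?

A: With it the step shows a barrier that comes to 17.5 kcal/mol above the reactant at its lowest located minimum, in electronic energy with zero-point energy at ωB97M-V/def2-TZVP//B3LYP-D3(BJ)/def2-SVP in the gas phase.

B: And the enthalpy?

A: The enthalpy of activation is the difference in heat content between the saddle point and the reactant, with thermal motion included at constant pressure. This kind of energy gives a barrier that comes to 17.1 kcal/mol above the reactant at its lowest located minimum, in enthalpy at ωB97M-V/def2-TZVP//B3LYP-D3(BJ)/def2-SVP in the gas phase.

B: Free energy next?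

A: The harmonic treatment yields a barrier that comes to 18.9 kcal/mol above the reactant at its lowest located minimum, in free energy (harmonic, 1 atm) at ωB97M-V/def2-TZVP//B3LYP-D3(BJ)/def2-SVP in the gas phase. With the low modes treated apart, the step has a barrier that comes to 18.2 kcal/mol above the reactant at its lowest located minimum, in free energy (low modes after Grimme, 1 atm) at ωB97M-V/def2-TZVP//B3LYP-D3(BJ)/def2-SVP in the gas phase, and the other standard state brings a barrier that comes to 18.2 kcal/mol above the reactant at its lowest located minimum, in free energy (low modes after Grimme, 1 M) at ωB97M-V/def2-TZVP//B3LYP-D3(BJ)/def2-SVP in the gas phase.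

B: What do other levels say on the same geometries?

A: Level after level on the same structures (the saddle point and the minima on both sides, from B3LYP-D3(BJ)/def2-SVP), the barrier in electronic energy above the reactant at its lowest located minimum in the gas phase reads 17.8 kcal/mol at B3LYP-D3(BJ)/def2-SVP, 17.3 kcal/mol at B3LYP/6-31G(d), 18.2 kcal/mol at B3LYP-D3(BJ)/def2-TZVP, 17.5 kcal/mol at ωB97X-D/6-311+G(d,p) and 18.1 kcal/mol at ωB97M-V/def2-TZVP.

B: What happens with a continuum around the molecule?

A: One solvent first: going from the gas phase to the SMD (solvation model based on density) continuum model of acetonitrile at B3LYP-D3(BJ)/def2-SVP, in electronic energy, lowers the barrier, counted from the reactant at its lowest located minimum, by 2.5 kcal/mol. For the second solvent, going from the gas phase to the SMD (solvation model based on density) continuum model of toluene at B3LYP-D3(BJ)/def2-SVP, in electronic energy, lowers the barrier, counted from the reactant at its lowest located minimum, by 1.6 kcal/mol.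

B: Where does the step lead?

A: The path has a reaction energy of -18.3 kcal/mol between the minima at the two ends of the path, in electronic energy at ωB97M-V/def2-TZVP//B3LYP-D3(BJ)/def2-SVP in the gas phase. The blind forecast of -12.0 kcal/mol for the reaction energy in electronic energy between the reactant and the product, each at its lowest located minimum at ωB97M-V/def2-TZVP//B3LYP-D3(BJ)/def2-SVP in the gas phase came out 6.6 kcal/mol too high.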